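`c1n[c:7](O[CH3:8])[cH:3][nH]1`

Two bonds carry this reaction: C8-H8 breaks and C3-H8 forms. The starting material is `c1n[c:7](O[CH3:8])[cH:3][nH]1`, an imidazole ring with a methoxy group on C7. The product is `C1=N[C:7](=[O+][CH2-:8])[CH2:3]N1`. H8 leaves the methyl carbon C8 and ends up on the ring carbon C3, the neighbour of C7. As drawn, C8 is left as a methylene end with a formal negative charge, the oxygen beside it carries a formal positive charge, and C3 becomes a saturated carbon bearing two hydrogens. Between the two drawings C7-C3 drops to a single bond, and the bond from C7 to the oxygen rises to a double bond.

Count the atoms that H8 has to bridge. C8 is bonded to the oxygen, the oxygen to C7, C7 to C3. With H8 itself that makes a ring of five atoms at the transition state.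

The drawings leave several things open. Does H8 let go of C8 and then attach to C3, or do the two events run side by side? Where on the path does the top of the hill lie? How high is that top?

To follow a hydrogen in flight one needs a yardstick for each of its two bonds, and by bond order is meant the Wiberg bond order in the IAO basis. For the heights, energies are given in electronic energy at B3LYP-D3(BJ)/def2-SVP in the gas phase, unless something else is named, and a barrier is counted from the minimum at the reactant end of the path.

Start with the sequence of the two bond changes. The calculation finds that along the path C8-H8 and C3-H8 change together.

Now walk along the path from the methoxy compound toward the product and stop where H8 hangs between its two carbons. The things to look at there are the two distances from H8 and the energy that the molecule has taken up. According to the calculation, 49% into the stretch of the path in which the bonds change, the electronic energy at B3LYP-D3(BJ)/def2-SVP in the gas phase stands at 63.6 kcal/mol above the minimum at the reactant end of the path; C3-H8 is 1.26 Å long (bond order 0.63), C8-H8 is 1.80 Å long (0.30).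

Where is the summit relative to that point? The calculation finds that the transition state comes at 52% of the stretch of the path in which the bonds change.

The next stop is on the product side of the summit. The things to check are again the two distances from H8, the two bond orders, and the energy that the molecule still holds. There, 75% into the stretch of the path in which the bonds change, the electronic energy at B3LYP-D3(BJ)/def2-SVP in the gas phase stands at 62.3 kcal/mol above the minimum at the reactant end of the path; C3-H8 is 1.15 Å long (bond order 0.81), C8-H8 is 2.16 Å long (0.13).

That leaves the height of the hill itself, the number a chemist asks for when judging whether such a hydrogen shift is within reach. For the path as followed, the calculation gives a 63.7 kcal/mol barrier in electronic energy above the minimum at the reactant end of the path at B3LYP-D3(BJ)/def2-SVP in the gas phase. A second treatment of the energy on the same geometries gives a 69.8 kcal/mol barrier in electronic energy above the minimum at the reactant end of the path at ωB97M-V/def2-TZVP//B3LYP-D3(BJ)/def2-SVP in the gas phase.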